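The reactant `[N:3]#[C:9][S:8][CH2:4]/[CH:7]=[CH:2]/C1CC1` carries a cyclopropyl ring on C2, one end of the C2-C7 double bond. C7 is joined to the methylene carbon C4, which bears the sulfur S8, and S8 carries the cyano group of C9 and N3. The reaction as drawn is `C1CC1/[CH:2]=[CH:7]/[CH2:4][S:8][C:9]#[N:3]>>C1CC1[C@@H:2]([N:3]=[C:9]=[S:8])[CH:7]=[CH2:4]`. The step drawn here, read from left to right, is a [3,3]-sigmatropic rearrangement of an allylic cyanate or thiocyanate to an isocyanate or isothiocyanate. N3-C2 forms and S8-C4 breaks. C2-C7 drops to a single bond and C9-N3 drops from a triple to a double bond, while C4-C7 rises to a double bond and C9-S8 gains double-bond character. The reacting atoms C2, C7, C4, S8, C9 and N3 form a ring of six atoms at the transition state.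

From the structures, the forecaster reasoned that the carbon-sulfur bond was weak. It thought the cyano nitrogen was well placed to attack. The cyclopropyl group on C2 should stabilise positive character developing there and should ease the shift somewhat. For the overall energy, the forecaster argued that the new carbon-nitrogen bond was stronger than the carbon-sulfur bond lost. It expected a cost from trading the conjugated internal alkene for a terminal vinyl group. The forecaster concluded that the step would release energy on balance.

How high is the climb, and which number names it? The setting, unless another is named: electronic energy, ωB97M-V/def2-TZVP//B3LYP-D3(BJ)/def2-SVP, the gas phase, with a barrier measured from the reactant at its lowest located minimum. The calculation gives a 24.9 kcal/mol barrier at ωB97M-V/def2-TZVP//B3LYP-D3(BJ)/def2-SVP in the gas phase, in electronic energy, above the reactant at its lowest located minimum. The blind forecast of 24.0 kcal/mol for the barrier in electronic energy above the reactant at its lowest located minimum at ωB97M-V/def2-TZVP//B3LYP-D3(BJ)/def2-SVP in the gas phase was 0.9 kcal/mol too low, which counts as a hit.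

Zero-point energy is the first correction, with a 24.4 kcal/mol barrier at ωB97M-V/def2-TZVP//B3LYP-D3(BJ)/def2-SVP in the gas phase, in electronic energy with zero-point energy, above the reactant at its lowest located minimum. The enthalpy of activation is the enthalpy difference between the transition state and the reactant, so it includes zero-point and thermal energy. For enthalpy, the saddle point stands at a 23.9 kcal/mol barrier at ωB97M-V/def2-TZVP//B3LYP-D3(BJ)/def2-SVP in the gas phase, in enthalpy, above the reactant at its lowest located minimum. Free energy in the harmonic treatment comes out as a 25.5 kcal/mol barrier at ωB97M-V/def2-TZVP//B3LYP-D3(BJ)/def2-SVP in the gas phase, in free energy (harmonic, 1 atm), above the reactant at its lowest located minimum. Low modes treated after Grimme give a 25.1 kcal/mol barrier at ωB97M-V/def2-TZVP//B3LYP-D3(BJ)/def2-SVP in the gas phase, in free energy (low modes after Grimme, 1 atm), above the reactant at its lowest located minimum. The standard state comes next, with a 25.5 kcal/mol barrier at ωB97M-V/def2-TZVP//B3LYP-D3(BJ)/def2-SVP in the gas phase, in free energy (harmonic, 1 M), above the reactant at its lowest located minimum and a 25.1 kcal/mol barrier at ωB97M-V/def2-TZVP//B3LYP-D3(BJ)/def2-SVP in the gas phase, in free energy (low modes after Grimme, 1 M), above the reactant at its lowest located minimum.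

Every barrier so far is counted from the reactant at its lowest located minimum. The minimum at the reactant end of the path is a starting point of its own. Counted from that point, the calculation has a 24.9 kcal/mol barrier at ωB97M-V/def2-TZVP//B3LYP-D3(BJ)/def2-SVP in the gas phase, in electronic energy, above the minimum at the reactant end of the path.

The path ends at a reaction energy of -1.7 kcal/mol at ωB97M-V/def2-TZVP//B3LYP-D3(BJ)/def2-SVP in the gas phase, in electronic energy, between the minima at the two ends of the path. The step shows a reaction energy of -2.4 kcal/mol at ωB97M-V/def2-TZVP//B3LYP-D3(BJ)/def2-SVP in the gas phase, in electronic energy, between the reactant and the product, each at its lowest located minimum. The calculation also has a reaction energy of -8.0 kcal/mol at B3LYP-D3(BJ)/def2-SVP in the gas phase, in electronic energy, between the minima at the two ends of the path. The blind forecast of -7.0 kcal/mol for the reaction energy in electronic energy between the reactant and the product, each at its lowest located minimum at ωB97M-V/def2-TZVP//B3LYP-D3(BJ)/def2-SVP in the gas phase was 4.6 kcal/mol too low.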